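How high is the barrier when each of these amide groups turns over? I start with the drawings. I take `Cc1cc(=O)oc2cc(Oc3c[cH:3][c:6]([NH:4][C:2]([C:1](F)(F)F)=[O:7])cn3)ccc12`, case A, and `COc1ccc(Cl)c(-c2c[cH:12][c:8]([NH:10][C:14]([c:9]3n(C)nc[cH:11]3)=[O:13])nc2N)c1`, case B. Each shows a turn about the bond from carbon to nitrogen in an N-aryl amide. The moving part looks alike in both: a carbonyl carbon bonded to a nitrogen, and that nitrogen carries one hydrogen and a six-membered pyridine ring. Now the contrast. In case A, C2 bears C1, a carbon with three fluorines. C6 sits one ring atom away from the pyridine nitrogen. In case B, C14 bears C9 of a five-membered pyrazole ring, and a nitrogen with a methyl group stands beside C9. C8 is bonded directly to the pyridine nitrogen. Out at the far end, case A has an oxygen bridge to a fused pair of six-membered rings, one of them a lactone with a methyl group. Case B has an amino group on its pyridine and a neighbouring benzene ring with chlorine and methoxy groups. I set those ends aside and watch the moving part. OrbMol v2 (a neural network potential) produced both energies and geometries. I follow case A first. At the outset C6 of case A stands on the side of O7, and at the finish H4 does. The dihedral angle O7-C2-N4-H4 of case A is about 180° at the outset, 58° at the top and about 0° at the finish. At the outset the torsion O7-C2-N4-C6 of case A is about 0°, at the top -66°, at the finish about 180°. At the top both groups on N4 of case A lean toward O7, one on each face of the carbonyl plane. At the top C2-N4 of case A comes to 1.43 Å; it is 1.35 Å at the outset and 1.36 Å at the finish. At the top the angle sum at N4 of case A comes to about 335°; it is 360° at the outset and 360° at the finish. C2-O7 of case A reads 1.19 Å at the top, against 1.21 Å at the outset and 1.21 Å at the finish. C2-C1 of case A keeps the value 1.55 Å from start to end. The group joined through C6-N4 of case A turns as well. The twist about C6-N4 (zero when flat) of case A reads about 55° at the top, against about 5° at the outset and about 90° at the finish. The group joined through C2-C1 of case A turns as well. Now I want the energy. Gas-phase electronic energy is meant, counted from the starting form. I read a 19.2 kcal/mol barrier for case A. Each barrier comes from one starting conformer only. The step of case A ends 3.8 kcal/mol above its start. I also note a barrier of 15.4 kcal/mol for the way back of case A. I turn to case B and run through the same checks. At the outset C8 of case B stands on the side of O13, and at the finish H10 does. The torsion angle O13-C14-N10-H10 of case B goes from about 175° at the outset to 70° at the top and to about 15° at the finish. The torsion O13-C14-N10-C8 of case B moves from about -5° through -63° at the top to about -160°. At the top C8 and H10 of case B straddle the carbonyl plane and lean toward O13. At the top C14-N10 of case B comes to 1.44 Å; it is 1.37 Å at the outset and 1.37 Å at the finish. At the top the sum of the three bond angles at N10 of case B comes to about 345°; it is 360° at the outset and 360° at the finish. C14-O13 of case B is 1.22 Å at the outset, 1.21 Å at the top and 1.22 Å at the finish. At the outset the departure from flat about C8-N10 of case B is about 0°, at the top about 35°, at the finish about 25°. The group joined through C14-C9 of case B turns as well. The tilt about C14-C9, counted from flat, of case B moves from about 15° through about 5° at the top to about 35°. I keep the source of these figures in mind. The potential was fitted to ωB97M-V/def2-TZVPD. This path has a saddle point 14.1 kcal/mol above the start for case B. Counted from the start, the final form of case B is 5.1 kcal/mol higher. I write down 9.0 kcal/mol for the reverse step of case B. Now I put the two tops together. From case B to case A the barrier goes up by 5.1 kcal/mol. I look once again at C2-N4 and C14-N10 in their drawings. These are different molecules, so a gap in barrier need not come from the axis alone. The carbon with three fluorines sits on one carbonyl, the pyrazole ring on the other, and the pyridine nitrogen stands in a different place. Each molecule has a single located saddle point here, and more may exist.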